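Start with what is drawn, and trust nothing else yet. The dimethoxymethyl member is the reaction `CC[CH:4]=[N+:7]=[N-:9].COC(OC)[C:6]#[CH:5]>>CC[C@H:4]1[N:7]=[N:9][CH:5]=[C:6]1C(OC)OC`, and the oxazol-2-yl member is the reaction `CC[CH:4]=[N+:7]=[N-:9].c1coc([C:6]#[CH:5])n1>>CC[C@@H:4]1[N:7]=[N:9][CH:5]=[C:6]1c1ncco1`. The diazo partner `CC[CH:4]=[N+:7]=[N-:9]` appears in both: C4 carries an ethyl group and a hydrogen, N7 stands between C4 and N9, and N9 is the terminal nitrogen. The alkyne is what varies, `[CH:5]#[C:6]C(OC)OC` in one member and `[CH:5]#[C:6]c1ncco1` in the other. C5 is the terminal alkyne carbon and bears a hydrogen. C6 bears the group that changes: an acetal carbon with two methoxy groups in one member, and in the other the ring carbon that lies between the nitrogen and the oxygen of an oxazole. Two bonds form, C4-C6 and N9-C5, and a ring of five atoms closes. The varied group stands directly on an atom that receives a new bond.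

What could such a group do to the triple bond? The forecaster reasoned that the diazo partner would feed electrons into the empty orbital of the alkyne. It reasoned that the dimethoxymethyl group would withdraw electrons only through single bonds. The forecaster argued that the oxazol-2-yl ring would conjugate directly with the triple bond and lower that empty orbital further. The forecaster expected the oxazol-2-yl alkyne to have the lower barrier. It guessed a size for the gap between the two members as well.

The level is ωB97M-V/def2-TZVP//B3LYP-D3(BJ)/def2-SVP in the gas phase, the energies are given in electronic energy and a barrier is counted from the separated molecules, unless something else is named. On the two barriers, the blind forecast that the oxazol-2-yl member would have the lower barrier holds: the barrier in electronic energy above the separated molecules at ωB97M-V/def2-TZVP//B3LYP-D3(BJ)/def2-SVP in the gas phase for the oxazol-2-yl member, 8.4 kcal/mol, is lower than that for the dimethoxymethyl member, 11.2 kcal/mol. The blind forecast of 2.5 kcal/mol for the gap by which the oxazol-2-yl member would lie below the other, both barriers taken in electronic energy above the separated molecules at ωB97M-V/def2-TZVP//B3LYP-D3(BJ)/def2-SVP in the gas phase, came out 0.3 kcal/mol too small, which counts as a hit. Stated from one member to the other, the barrier in electronic energy above the separated molecules at ωB97M-V/def2-TZVP//B3LYP-D3(BJ)/def2-SVP in the gas phase of the dimethoxymethyl member lies 2.8 kcal/mol above that of the oxazol-2-yl member.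

A barrier is one number, and a sceptic wants to look inside it. What has to be known is how each transition state looks, bond by bond. By bond order is meant the Wiberg bond order in the IAO basis, by charge the IAO charge, at B3LYP-D3(BJ)/def2-SVP. C6 carries the varied group, and the new bond at that atom is C4-C6. How long is it in each member? What of N9-C5, at the other end of the forming ring? What charges sit on C4, N9, C6 and C5? The two members are about the same in the C4-C6 distance, the N9-C5 distance, the charge on C4, the charge on N9, the charge on C6 and the charge on C5, all at the transition state.

How far along the path does each saddle point lie? The transition state is early in both members.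

Where does the step end? As drawn, each product has a double bond between N7 and N9 and another between C5 and C6. The reaction energy in electronic energy between the separate, relaxed molecules of the two sides at ωB97M-V/def2-TZVP//B3LYP-D3(BJ)/def2-SVP in the gas phase for the oxazol-2-yl member, -64.9 kcal/mol, is lower than that for the dimethoxymethyl member, -62.5 kcal/mol.

What does the method used for the geometries give for the same two barriers? The barrier in electronic energy above the separated molecules at B3LYP-D3(BJ)/def2-SVP in the gas phase for the oxazol-2-yl member, 4.9 kcal/mol, is lower than that for the dimethoxymethyl member, 7.7 kcal/mol.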